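`Brc1ccc(/[CH:1]=[CH:7]\[CH2:8][O:6][CH:2]=[CH2:4])cc1`

Fixed in both reactions: the six atoms C4, C2, O6, C8, C7 and C1 lie in one chain, with double bonds between C4 and C2 and between C7 and C1. C4-C1 forms and O6-C8 breaks. C2-O6 rises to a double bond, C8-C7 rises to a double bond, C4-C2 drops to a single bond and C7-C1 drops to a single bond. Both products are aldehydes: O6 stays on C2, and C1 ends up bonded to C4, to C7 and to its group, with C8 as a methylene end. The two reactions as drawn: `Brc1ccc(/[CH:1]=[CH:7]\[CH2:8][O:6][CH:2]=[CH2:4])cc1>>Brc1ccc([C@@H:1]([CH2:4][CH:2]=[O:6])[CH:7]=[CH2:8])cc1` and `N#CC/[CH:1]=[CH:7]\[CH2:8][O:6][CH:2]=[CH2:4]>>N#CC[C@@H:1]([CH2:4][CH:2]=[O:6])[CH:7]=[CH2:8]`.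

What differs is the group on C1: 4-bromophenyl in `[CH2:4]=[CH:2][O:6][CH2:8]/[CH:7]=[CH:1]\c1ccc(Br)cc1`, cyanomethyl in `[CH2:4]=[CH:2][O:6][CH2:8]/[CH:7]=[CH:1]\CC#N`. C1 gains a bond, the new one to C4, and the varied group stands directly on that reacting atom.

Open questions. How high is each barrier? How long are the forming and the breaking bond in each member? Where does each reaction end?

For these notes, energies are given in electronic energy at ωB97M-V/def2-TZVP//B3LYP-D3(BJ)/def2-SVP in the gas phase, unless something else is named, and a barrier is counted from the reactant at its lowest located minimum. Across the pair, going from the cyanomethyl member to the 4-bromophenyl member raises the barrier in electronic energy above the reactant at its lowest located minimum at ωB97M-V/def2-TZVP//B3LYP-D3(BJ)/def2-SVP in the gas phase by 2.9 kcal/mol, from 33.3 kcal/mol to 36.2 kcal/mol.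

Now the transition states. A note on terms: the charges are IAO charges and the bond orders are of Wiberg's kind, in the IAO basis, at B3LYP-D3(BJ)/def2-SVP.

Start with the forming bond, C4-C1: the varied group stands on C1. How long is it in each member? C4-C1 at the transition state of the 4-bromophenyl member, 2.42 Å, is longer than that bond at the transition state of the cyanomethyl member, 2.36 Å.

Then the bond that breaks, O6-C8, whose carbon C8 is joined to C7, the neighbour of C1. How long is that one? O6-C8 at the transition state of the 4-bromophenyl member, 1.98 Å, is longer than that bond at the transition state of the cyanomethyl member, 1.91 Å.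

Which of the two bonds has come further within each member? At the transition state of the cyanomethyl member, C4-C1 is less advanced than O6-C8, and at the transition state of the 4-bromophenyl member, C4-C1 is less advanced than O6-C8.

Where does each saddle point sit on the path? The transition state is central in both members.

What charge sits on the atoms of these two bonds? The two members are about the same in the charge on C4, the charge on O6, the charge on C8 and the charge on C1, all at the transition state.

Now the end of the step. The reaction energy in electronic energy between the separate, relaxed molecules of the two sides at ωB97M-V/def2-TZVP//B3LYP-D3(BJ)/def2-SVP in the gas phase for the cyanomethyl member, -19.7 kcal/mol, is lower than that for the 4-bromophenyl member, -15.7 kcal/mol.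

Back to the barriers for a moment: the barrier in electronic energy above the reactant at its lowest located minimum at B3LYP-D3(BJ)/def2-SVP in the gas phase for the cyanomethyl member, 27.8 kcal/mol, is lower than that for the 4-bromophenyl member, 30.5 kcal/mol.

Does the O6-C8 distance at the transition state go along with the barrier here?

In this pair the lower barrier in electronic energy above the reactant at its lowest located minimum at ωB97M-V/def2-TZVP//B3LYP-D3(BJ)/def2-SVP in the gas phase goes with the shorter O6-C8 distance at the transition state.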